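The question is which bonds change between the labelled atoms in `CC(=O)N(C)C[C@@:5]1([N:8](C)C)[N:2]=[N:4]1>>CC(=O)N(C)C[C:5][N:8](C)C.[N:2]#[N:4]`, and how high the barrier of this step is.

C5 is the reacting carbon, and as drawn it carries four bonds: to N2, to N4, to N8 of a dimethylamino group, and to a methylene carbon. C5 bears no hydrogen. The methylene carbon is joined to the nitrogen of an amide, and this amide nitrogen also bears a methyl group and an acetyl group. The amide group holds no reacting atom. N8 bears two methyl groups and has no bond to N2 or N4. N2 and N4 carry no substituent: each is bonded to C5 and to the other.

The step drawn here, read from left to right, is a loss of dinitrogen from a diazirine to a carbene.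

The diazirine is `CC(=O)N(C)C[C:5]1([N:8](C)C)[N:2]=[N:4]1`. C5, N2 and N4 make a ring of three atoms, with a double bond between N2 and N4. No atom in this molecule is drawn with a formal charge. The two products are the carbene `CC(=O)N(C)C[C]N(C)C` and dinitrogen, `N#N`.

Two bonds break: C5-N2 breaks and C5-N4 breaks, in the same step, and the ring is gone. N2-N4 rises to a triple bond, and these two nitrogen atoms make up the dinitrogen molecule. C5-N8 is drawn as a single bond on both sides of the arrow. The amide group and its methylene link to C5 are drawn alike on both sides. What is new in the carbene is C5 with two bonds, one to N8 and one to the methylene carbon.

B3LYP-D3(BJ)/def2-SVP, gas phase, for energies, geometries and harmonic frequencies alike; in this class one molecule passes through the saddle point, and both barriers count from the reactant at its lowest located minimum. Added here is the change in zero-point energy, the energy that a molecule's vibrations keep even at absolute zero. A correction of -1.7 kcal/mol leads from 16.0 kcal/mol in electronic energy to 14.3 kcal/mol with zero-point energy. Over 53 counted reactions of the class: a median of -2.0 kcal/mol, -2.4 kcal/mol to -1.7 kcal/mol for four in five. For a further reaction of the class: its electronic barrier less 2.0 kcal/mol, margin 0.4 kcal/mol: enough in at least four of five counted reactions. Here: 14.0 kcal/mol with the median correction, 14.3 kcal/mol by the calculation: 0.3 kcal/mol apart, inside the margin.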